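A hydroxymethyl group on a pyrazole and the thiophene ring of a benzothiophene flank the bond that turns in this molecule: `c1c(C(F)(F)F)cc(Cc2[s:4][c:5]3c(c2)cc[cH:3][c:7]3-[n:9]2[c:6]([CH2:2]O)c(C(NCCO)=O)c(C)[n:8]2)cc1`. The pyrazole also carries a methyl group on the carbon beside N8 and, between that carbon and C6, a carboxamide whose nitrogen bears a hydroxyethyl chain. The thiophene ring, which holds S4, carries a benzyl group with a trifluoromethyl substituent at the meta position; these groups stand away from the bond N9-C7. The source of both geometries and energies is OrbMol v2, which is a neural network potential. The pyrazole and the benzothiophene turn against each other, and the side chains ride along. The step is a turn about the bond between two aromatic rings, through the plane. C7 lies on the benzene ring, between C3 and C5, and C5 is bonded to S4. Of the four atoms beside the axis, C6 bears a methylene carbon, N8 is bare, C5 belongs to a fused ring and C3 bears a hydrogen.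

The drawing leaves several things open. Which atoms pass each other, and how far do the ring planes come together on the way? Does the hydroxymethyl hydrogen H2 meet the ring hydrogen H3 on one edge, and does N8 come up against S4 on the other? Does the axis or the angle at C7 give way? What does the passage cost, and do the two minima lie level?

Three points carry the account: the outset, the top and the finish, with a minimum at each end. At the top C6 faces C3 and N8 faces C5. The angle between the two ring planes is about 45° at the outset, 11° at the top and about 55° at the finish. At the top the torsion C6-N9-C7-C5 comes to 167°. On the edge where C6 faces C3, the closest contact at the top is H2···H3 at 1.73 Å. Where N8 passes C5, the nearest approach is N8···S4 at 2.66 Å. The potential was built to copy ωB97M-V with def2-TZVPD. N9-C7 passes from 1.42 Å at the outset to 1.43 Å at the top and to 1.42 Å at the finish. The angle N9-C7-C3 reads 122° at the top, against 120° at the outset and 121° at the finish. Gas-phase electronic energy is meant, measured from the first minimum. The passage takes a 7.6 kcal/mol barrier. One initial conformer stands behind the barrier. The second minimum sits 1.3 kcal/mol above the first. That leaves a return barrier of 6.3 kcal/mol. Only this passage was computed, not the one that brings C6 past C5.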